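Start with the bonds: in `Br[c:3]1o[cH:4][cH:7][cH:8]1.O=C/[CH:5]=[CH:6]/Cl>>O=C[C@@H:5]1[C@:3]2(Br)O[C@@H:4]([CH:7]=[CH:8]2)[C@H:6]1Cl`, which ones have to be made, and which broken, label by label? As drawn, from left to right, this step is a Diels-Alder reaction. Two bonds form, C3-C5 and C4-C6. No bond breaks outright. C3-C8 drops to a single bond, C7-C4 drops to a single bond, and C5-C6 drops to a single bond, while C8-C7 rises to a double bond.

Who are the partners? `Br[c:3]1[cH:8][cH:7][cH:4]o1` is a furan: a five-membered ring of one oxygen and the carbons C3, C8, C7 and C4, with the oxygen joined to both C3 and C4. The double bonds of this ring are C3-C8 and C7-C4; C3 bears the bromine, and C4, C7 and C8 each bear a hydrogen. `O=C/[CH:5]=[CH:6]/Cl` is an open chain of three carbons, with an aldehyde group on C5 and a chlorine on C6. Each of these two carbons also bears one hydrogen, and the aldehyde group and the chlorine are drawn trans across C5-C6.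

Which end meets which? C5, with the aldehyde group, bonds to C3, the carbon with the bromine; C6, with the chlorine, bonds to C4. At the saddle point the reacting atoms form a ring of six atoms, and the transition state is exo, with the aldehyde carbonyl s-cis to the C5-C6 double bond.

What is new in the product? A six-membered carbon ring runs through C3, C5, C6, C4, C7 and C8, and the furan oxygen now bridges C3 and C4. C3 keeps its bromine, C4 its hydrogen, C5 its aldehyde group and C6 its chlorine, and all four are now stereocentres.

Geometries from B3LYP-D3(BJ)/def2-SVP; on them electronic energies in the gas phase, barriers from the separated molecules. 16.3 kcal/mol at B3LYP-D3(BJ)/def2-SVP, 20.4 kcal/mol at B3LYP-D3(BJ)/def2-TZVP: this step's barrier moves by +4.1 kcal/mol between the two. The 3,837 steps of its class computed alike show +4.1 kcal/mol in the median for that change, eight of ten between +3.3 kcal/mol and +5.1 kcal/mol: this step lies inside that span. The barrier at B3LYP-D3(BJ)/def2-SVP with the class's median added came within 1.0 kcal/mol of the barrier at B3LYP-D3(BJ)/def2-TZVP in eight of ten or more of these steps: allow for as much on a next step of the class. On this step itself 16.3 kcal/mol with the median added gives 20.4 kcal/mol, 0.0 kcal/mol from the 20.4 kcal/mol at B3LYP-D3(BJ)/def2-TZVP: within that allowance; with nothing added the two barriers lie 4.1 kcal/mol apart; this step is one of the 3,837 steps counted.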